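`c1ccc([N-:7][N+:5]#[CH:2])cc1.COB(OC)[C:6]#[CH:3]>>COB(OC)[c:6]1[cH:2][n:5][n:7](-c2ccccc2)[cH:3]1`

`c1ccc([N-:7][N+:5]#[CH:2])cc1.c1ccc([C:6]#[CH:3])nc1>>c1ccc(-[n:7]2[n:5][cH:2][c:6](-c3ccccn3)[cH:3]2)cc1`

Taken from left to right as drawn, the one reaction is a 1,3-dipolar cycloaddition of a nitrile imine to an alkyne and so is the other.

In the dimethoxyboryl member and the 2-pyridyl member alike, the left-hand side holds the same nitrile imine: the terminal carbon C2, bearing one hydrogen, is triple-bonded to N5, which carries a formal positive charge, and N5 is joined to N7, which carries a formal negative charge and a phenyl ring. The second molecule on the left-hand side of each member is a terminal alkyne, with one hydrogen on C3 and the varied group on C6. The right-hand side of each member is one molecule, and it has two bonds that the left-hand side does not have: C2-C6 and N7-C3. These close a ring of five atoms: C2, N5, N7, C3 and C6. No atoms bonded on the left-hand side come apart, but the triple bonds C2-N5 and C6-C3 are gone, and each of these atom pairs is joined by a ring bond on the right-hand side. The formal charges on N5 and N7 are gone too. In the dimethoxyboryl member, the varied group is a boron atom bearing two methoxy groups, and the boron is bonded directly to C6. In the 2-pyridyl member, it is a six-membered ring containing one nitrogen, bonded to C6 through the ring carbon next to that nitrogen. On both sides of each reaction the group stands on C6, an atom whose bonds change: an alkyne carbon on the left-hand side, and on the right-hand side the ring carbon between C2 and C3.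

The structures of reactants and products were optimised once, at B3LYP-D3(BJ)/def2-SVP, and their harmonic frequencies come from that level too; one definition serves both members: right-hand side less left-hand side, taken between the separate, relaxed molecules of the two sides; the reaction energies compared come from the single level B3LYP-D3(BJ)/def2-SVP, for the gas phase; a difference of 1.0 kcal/mol or less is too close to call; above that, the lower reaction energy is the more negative or less positive one; zero-point correction means adding, for each molecule, the energy that its harmonic vibrations keep at absolute zero.

The dimethoxyboryl member's reaction energy in electronic energy amounts to -105.5 kcal/mol, the 2-pyridyl member's to -112.2 kcal/mol: a difference of 6.7 kcal/mol, and the 2-pyridyl member lies lower.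

Taken in the zero-point-corrected energy, the reaction energy is -99.2 kcal/mol in the dimethoxyboryl member's case and -106.0 kcal/mol in the 2-pyridyl member's; the two differ by 6.8 kcal/mol, with the 2-pyridyl member the lower.

Run the 2-pyridyl member's reaction forwards and the dimethoxyboryl member's backwards, on paper: the energy of that exchange is the 2-pyridyl member's reaction energy less the dimethoxyboryl member's.

The dimethoxyboryl member's reaction energy shifts by +6.3 kcal/mol between electronic energy and the zero-point-corrected energy; the 2-pyridyl member's shifts by +6.2 kcal/mol; with its sign, the difference is -6.7 kcal/mol before and -6.8 kcal/mol after the change, 0.1 kcal/mol apart.

The count for this class covers 114 pairs built from 136 reactions: signs aside, the median is 5.7 kcal/mol for a reaction energy's shift and 0.2 kcal/mol for a difference's change, and 0.3 kcal/mol bounds the change in eight pairs out of ten; for the 87 pairs that can be ranked in electronic energy, the ranking in the zero-point-corrected energy is the same in 86, reversed in none and too close to call in 1; that count includes this pair.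

In the case of one more pair from this class, the difference in electronic energy serves as the estimate in the zero-point-corrected energy, to within 0.3 kcal/mol eight times out of ten; in 86 of the 87 ranked pairs the lower member stays the same; single reaction energies are shifted at least twice as much, 5.7 kcal/mol against 0.2 kcal/mol in the median; the 0.3 kcal/mol reflects how the differences scatter, not how accurate the harmonic treatment is.

Held against that rule, this pair's difference changes by 0.1 kcal/mol, within the rule's 0.3 kcal/mol; the 2-pyridyl member stays the lower member, in electronic energy and in the zero-point-corrected energy.

How often such an estimate holds was counted on some computed cases of the class; for further cases it may hold less often.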